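`C1COC([C:9](=[O+:8][O-:1])[CH:3]2OCCO2)O1`

H3-O1 has to be made and H3-C3 has to be broken in `C1COC([C:9](=[O+:8][O-:1])[CH:3]2OCCO2)O1>>C1COC([C:9]([O:8][OH:1])=[C:3]2OCCO2)O1`. The step drawn here, read from left to right, is a 1,4-shift of a hydrogen from the syn alkyl group of a carbonyl oxide to its end oxygen. The reactant is a carbonyl oxide: C9 carries a double bond to O8, and O8, with a formal positive charge, carries O1, with a formal negative charge. Both remaining substituents on C9 are cyclic acetals. Each ring is five-membered, built from two oxygens, two methylene carbons and one acetal carbon. C3 is the acetal carbon of one of these rings, and it carries two ring oxygens, C9 and H3. On the way to the product, H3 leaves C3 and O1 takes it up. C3-C9 rises to a double bond, and C9-O8 drops to a single bond. The product is a neutral hydroperoxide: C9 bears the chain of O8 and O1 ending in H3, and C3 now bears its two ring oxygens and the double bond to C9. Geometries from B3LYP-D3(BJ)/def2-SVP; on them electronic energies in the gas phase, barriers from the reactant at its lowest located minimum. At M06-2X/def2-TZVP this step's barrier is 23.7 kcal/mol, at ωB97M-V/def2-TZVP 22.3 kcal/mol: a move by -1.4 kcal/mol. In its class 63 steps are computed alike, median move -1.0 kcal/mol; eight of ten are found in the span from -1.2 kcal/mol to -0.7 kcal/mol: this step lies under the lower end of that span. For a next step computed alike expect the barrier at ωB97M-V/def2-TZVP within 0.3 kcal/mol of its barrier at M06-2X/def2-TZVP plus the class's median: in eight of ten cases or more a counted step stayed within the allowance. The bare distance between this step's two barriers is 1.4 kcal/mol; once the median is added the distance is 0.4 kcal/mol (the sum: 22.7 kcal/mol): outside the allowance. This step is one of the 63 steps counted.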